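I start with the groups on the reacting atoms, in `O=C(C(F)(F)F)/[C:2](=[CH:8]\CCC[CH:6]=[CH2:5])[CH:9]=[CH2:3]>>O=C(C(F)(F)F)[C:2]1=[CH:9][CH2:3][CH2:5][C@H:6]2CCC[C@@H:8]21`. C2 carries a carbonyl group, and that carbonyl carbon bears a trifluoromethyl group. C2 is double-bonded to C8 and single-bonded to C9. C9 is double-bonded to the methylene end C3. C8 carries a chain of three methylene groups, and that chain runs to C6. C6 is double-bonded to the methylene end C5.

Now I commit to the bonds. C8-C6 forms. C3-C5 forms. C2-C9 rises to a double bond. C8-C2 drops to a single bond, and so do C9-C3 and C6-C5. In the product as drawn, a six-membered ring holds C2, C9, C3, C5, C6 and C8, and a five-membered ring shares the C8-C6 bond with it. As drawn, from left to right, this step is an intramolecular Diels-Alder reaction. The saddle point has the shape called trans, with the two rings meeting at C8-C6.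

The saddle point and the minima on both sides were optimised at B3LYP-D3(BJ)/def2-SVP. Every other level here is a single point on those geometries. How high is the barrier? What does each other level do to that number? Energies are given in electronic energy at B3LYP-D3(BJ)/def2-SVP in the gas phase and a barrier is counted from the reactant at its lowest located minimum, unless something else is named.

I take the shifts in turn, and I change the basis set alone. Going from B3LYP-D3(BJ)/def2-SVP to B3LYP-D3(BJ)/6-31G(d)//B3LYP-D3(BJ)/def2-SVP, in electronic energy in the gas phase, moves the barrier, counted from the reactant at its lowest located minimum, by 0.1 kcal/mol: the two values count as about the same. Now I remove the correction term and return to the basis set of the geometry. Going from B3LYP-D3(BJ)/def2-SVP to B3LYP/def2-SVP//B3LYP-D3(BJ)/def2-SVP, in electronic energy in the gas phase, raises the barrier, counted from the reactant at its lowest located minimum, by 3.7 kcal/mol. Same name again, with the other basis set. Going from B3LYP-D3(BJ)/def2-SVP to B3LYP/6-31G(d)//B3LYP-D3(BJ)/def2-SVP, in electronic energy in the gas phase, raises the barrier, counted from the reactant at its lowest located minimum, by 3.6 kcal/mol (this shift includes the effect of dropping the dispersion correction). My last move is to another functional and another basis set. Going from B3LYP-D3(BJ)/def2-SVP to ωB97M-V/def2-TZVP//B3LYP-D3(BJ)/def2-SVP, in electronic energy in the gas phase, raises the barrier, counted from the reactant at its lowest located minimum, by 4.7 kcal/mol.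

Now the barriers themselves, in the same order. I begin with the level of the geometry, where the step costs a barrier that comes to 17.4 kcal/mol above the reactant at its lowest located minimum, in electronic energy at B3LYP-D3(BJ)/def2-SVP in the gas phase. With the basis set changed, the calculation has a barrier that comes to 17.3 kcal/mol above the reactant at its lowest located minimum, in electronic energy at B3LYP-D3(BJ)/6-31G(d)//B3LYP-D3(BJ)/def2-SVP in the gas phase. Next on my list stands a barrier that comes to 21.1 kcal/mol above the reactant at its lowest located minimum, in electronic energy at B3LYP/def2-SVP//B3LYP-D3(BJ)/def2-SVP in the gas phase. Then comes a barrier that comes to 21.0 kcal/mol above the reactant at its lowest located minimum, in electronic energy at B3LYP/6-31G(d)//B3LYP-D3(BJ)/def2-SVP in the gas phase. I close the list with a barrier that comes to 22.1 kcal/mol above the reactant at its lowest located minimum, in electronic energy at ωB97M-V/def2-TZVP//B3LYP-D3(BJ)/def2-SVP in the gas phase.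

What about the two ends of the step? I keep the same order. The calculation assigns a reaction energy of -39.1 kcal/mol between the reactant and the product, each at its lowest located minimum, in electronic energy at B3LYP-D3(BJ)/def2-SVP in the gas phase. Beside it I place a reaction energy of -39.0 kcal/mol between the reactant and the product, each at its lowest located minimum, in electronic energy at B3LYP-D3(BJ)/6-31G(d)//B3LYP-D3(BJ)/def2-SVP in the gas phase. Then I write down a reaction energy of -37.6 kcal/mol between the reactant and the product, each at its lowest located minimum, in electronic energy at B3LYP/def2-SVP//B3LYP-D3(BJ)/def2-SVP in the gas phase. After that stands a reaction energy of -37.5 kcal/mol between the reactant and the product, each at its lowest located minimum, in electronic energy at B3LYP/6-31G(d)//B3LYP-D3(BJ)/def2-SVP in the gas phase. The final entry is a reaction energy of -42.4 kcal/mol between the reactant and the product, each at its lowest located minimum, in electronic energy at ωB97M-V/def2-TZVP//B3LYP-D3(BJ)/def2-SVP in the gas phase.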